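Question: what does changing the ring on the aldehyde's quaternary carbon from 3-chlorophenyl to 2-pyridyl do to the barrier of the reaction `[CH3:6][OH:9].CC(C)(c1cccc(Cl)c1)[CH:1]=[O:7]>>[CH2:6]=[O:9].CC(C)(c1cccc(Cl)c1)[CH2:1][OH:7]`?

In `CC(C)([CH:1]=[O:7])c1cccc(Cl)c1` and in `CC(C)([CH:1]=[O:7])c1ccccn1`, C1 is the aldehyde carbon, doubly bonded to O7 and joined to a quaternary carbon that bears two methyl groups and the ring. The changed ring stands one atom away from C1, on a carbon that neither gains nor loses a bond. Methanol, `[CH3:6][OH:9]`, serves in both members, with H6 on C6 and H9 on O9. H6-C1 and H9-O7 form, H6-C6 and O9-H9 break, C6-O9 rises to a double bond and C1-O7 drops to a single bond.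

From the structures one would expect the barrier to respond mainly to how electrophilic C1 is and to anything that could stabilize the polarized atoms of the transition state. The forecaster reasoned that the 3-chlorophenyl ring would withdraw electron density by induction through the chlorine, and that the quaternary carbon would attenuate the effect. The forecaster expected the 2-pyridyl ring to withdraw at least as strongly. The forecaster argued that its nitrogen lone pair could give C6 or H9 a stabilizing contact that the 3-chlorophenyl ring could not offer. The forecaster concluded that the 2-pyridyl member would have the lower barrier by a moderate margin.

Unless something else is named, an energy here is an electronic energy at ωB97M-V/def2-TZVP on geometries from B3LYP-D3(BJ)/def2-SVP in the gas phase, and a barrier is counted from the separated molecules. Concerning the direction of the effect, the blind forecast that the 2-pyridyl member would have the lower barrier holds: the barrier in electronic energy above the separated molecules at ωB97M-V/def2-TZVP//B3LYP-D3(BJ)/def2-SVP in the gas phase for the 3-chlorophenyl member, 30.5 kcal/mol, is higher than that for the 2-pyridyl member, 28.7 kcal/mol. In the calculation, the barrier in electronic energy above the separated molecules at ωB97M-V/def2-TZVP//B3LYP-D3(BJ)/def2-SVP in the gas phase of the 3-chlorophenyl member lies 1.8 kcal/mol above that of the 2-pyridyl member. The blind forecast of 2.5 kcal/mol for the gap by which the 2-pyridyl member would lie below the other, both barriers taken in electronic energy above the separated molecules at ωB97M-V/def2-TZVP//B3LYP-D3(BJ)/def2-SVP in the gas phase, came out 0.7 kcal/mol too large, which counts as a hit.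

Now the two transition states. Bond orders are Wiberg bond orders in the IAO basis and charges are IAO charges, at B3LYP-D3(BJ)/def2-SVP. The bonds to ask about are H6-C1 at C1, then H9-O7, then H6-C6 and O9-H9 on the methanol side. In the optimised structures, H6-C1, H9-O7, H6-C6 and O9-H9 are about equally far along at the transition state of the 3-chlorophenyl member, and H6-C1, H9-O7, H6-C6 and O9-H9 are about equally far along at the transition state of the 2-pyridyl member. Seen along the path, the transition state is central in both members. Set side by side, the two members are about the same in the share of its change in bond order that H6-C1 has made, the share of its change in bond order that H9-O7 has made, the share of its change in bond order that H6-C6 has made, the share of its change in bond order that O9-H9 has made, the charge on C6, the charge on O9, the charge on H9, the charge on C1 and the charge on O7, all at the transition state.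

H6 moves between C6 and C1, and the calculation has H6 with a charge of 0.09 e at the transition state of the 3-chlorophenyl member and H6 with a charge of 0.11 e at the transition state of the 2-pyridyl member.

The step ends in formaldehyde and the alcohol of each member, and there the reaction energy in electronic energy between the separate, relaxed molecules of the two sides at ωB97M-V/def2-TZVP//B3LYP-D3(BJ)/def2-SVP in the gas phase for the 3-chlorophenyl member, 4.3 kcal/mol, is higher than that for the 2-pyridyl member, 2.4 kcal/mol. Last comes the method that supplied the geometries: the barrier in electronic energy above the separated molecules at B3LYP-D3(BJ)/def2-SVP in the gas phase for the 2-pyridyl member, 19.7 kcal/mol, is lower than that for the 3-chlorophenyl member, 21.5 kcal/mol.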